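Notes to self, reading `C[C@@:7]1(c2ccncc2)[CH:2]=[CH:5][C:1]1=O>>C/[C:7](c1ccncc1)=[CH:2]\[CH:5]=[C:1]=O` from the reacting atoms outward: C7 carries a methyl group and a pyridine ring, attached through the ring carbon opposite the nitrogen, and its neighbour C1 carries the carbonyl oxygen. The step drawn here, read from left to right, is an electrocyclic ring opening of a cyclobutenone to a vinylketene.

Left side: a four-membered ring made of C7, C2, C5 and C1, with a double bond between C2 and C5 and a ketone at C1. C7 is a stereocentre with four different groups on it: methyl, pyridine ring, C2 and C1. C2 and C5 have one hydrogen each. Right side: an open chain running C7, C2, C5, C1 and ending in the oxygen on C1. C1 there has two double bonds, one to C5 and one to oxygen, which is the ketene end of the molecule. C7 is now an alkene carbon, with the methyl group and the pyridine ring at the far end of the chain from the ketene. C1-C7 breaks. No pair of atoms that stood apart on the left is bonded on the right. C2-C7 rises to a double bond, C1-C5 rises to a double bond, and C5-C2 drops to a single bond.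

Reaction energies are differences between the minima at the two ends of the path; one set of geometries, optimised at B3LYP-D3(BJ)/def2-SVP, serves both levels; all energies are electronic energies in the gas phase. From M06-2X/def2-TZVP to ωB97M-V/def2-TZVP this step's reaction energy goes from -8.0 kcal/mol to -4.6 kcal/mol, a shift of +3.4 kcal/mol. Within the class, over 127 counted steps, the same change of level shifts the reaction energy by +2.6 kcal/mol in the median, by +2.1 kcal/mol to +3.4 kcal/mol in eight of ten; this step, one of those counted, lies at the upper end of that span. For a further step in this class, its reaction energy at M06-2X/def2-TZVP plus 2.6 kcal/mol stands for the one at ωB97M-V/def2-TZVP, usually to within 0.8 kcal/mol, as far as that span reaches from the median; the margin tells how well the one level can stand in for the other in this class, not how accurate either is. Worked on this step, -8.0 kcal/mol plus 2.6 kcal/mol makes -5.4 kcal/mol, where ωB97M-V/def2-TZVP gives -4.6 kcal/mol, 0.8 kcal/mol away, inside the margin.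

How often such an estimate holds was counted on some computed cases of the class; for further cases it may hold less often.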